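`CCO[C:9]1=[CH:5][S:7][C@@H:1]1C>>CCO/[C:9]([CH:5]=[S:7])=[CH:1]\C`

`COc1ccc([C:9]2=[CH:5][S:7][C@@H:1]2C)cc1>>COc1ccc(/[C:9]([CH:5]=[S:7])=[CH:1]\C)cc1`

As drawn, from left to right, either reaction is a four-electron ring opening of a 2H-thiete.

What stays the same in both reactions is the core: a four-membered ring of one sulfur and three carbons, with one double bond in it. Going round the ring, C1 is a stereocentre carrying a methyl group and one hydrogen, S7 joins C1 to C5, C5 carries one hydrogen and shares the ring double bond with C9, and C9 closes the ring back to C1. One bond breaks, S7-C1, and that opens the ring; no new bond forms between atoms that were apart. S7-C5 rises to a double bond. C9-C1 rises to a double bond. C5-C9 drops to a single bond. The one group that is changed sits on C9, which is bonded to C1, an end of the bond that breaks. In the ethoxy member it is an ethoxy group, tied to C9 through oxygen. In the 4-methoxyphenyl member it is a benzene ring tied to C9 through one ring carbon, with a methoxy group on the ring carbon opposite. Each product is an open-chain thioaldehyde, with the changed group and the thioaldehyde carbon both on C9.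

One set of geometries, from B3LYP-D3(BJ)/def2-SVP, serves both kinds of energy, and the harmonic frequencies come from there too; both members' barriers are counted from the reactant at its lowest located minimum; every barrier below is computed at B3LYP-D3(BJ)/def2-SVP in the gas phase; two barriers that lie 1.0 kcal/mol or less apart count as too close to call; the free energies are for 298.15 K, each molecule taken as an ideal gas at 1 atm.

The ethoxy member comes to a barrier of 24.2 kcal/mol in electronic energy, the 4-methoxyphenyl member to one of 22.3 kcal/mol; the gap is 1.9 kcal/mol, and the lower barrier is the 4-methoxyphenyl member's.

In free energy, the ethoxy member has a barrier of 22.2 kcal/mol and the 4-methoxyphenyl member one of 20.8 kcal/mol; the 4-methoxyphenyl member's is the lower by 1.4 kcal/mol.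

The change from electronic energy to free energy moves the ethoxy member's barrier by -2.0 kcal/mol and the 4-methoxyphenyl member's by -1.5 kcal/mol; the 4-methoxyphenyl member's barrier less the ethoxy member's makes a gap of -1.9 kcal/mol before the change and of -1.4 kcal/mol after, a move of 0.5 kcal/mol.

With 114 pairs of 91 reactions of this class counted, a gap moves by 0.2 kcal/mol in the median where a barrier moves by 1.2 kcal/mol (sizes alone), and by 0.5 kcal/mol or less in eight pairs of ten; where the gap is called in electronic energy, in 72 pairs, the order holds in free energy in 69, turns in none and is too close to call in 3; this pair is one of those counted.

Turning to a further pair of the class, the gap in electronic energy stands for the gap in free energy, give or take 0.5 kcal/mol in eight cases of ten; against a gap's 0.2 kcal/mol, a barrier's own median move is 1.2 kcal/mol: twice as much or more; these numbers leave aside how near the harmonic treatment comes to the truth.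

The gap of this pair moves by 0.5 kcal/mol, which lies within the 0.5 kcal/mol that covers eight cases of ten; the 4-methoxyphenyl member has the lower barrier in electronic energy and in free energy alike: the order holds.

How often such an estimate holds was counted on some computed cases of the class; for further cases it may hold less often.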